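The reacting atoms sit on and beside a benzene ring. The step is drawn as `c1(OC)c(OC)c([c:2]c(c1)[C@H](c1c([nH]c2ccc(OC)cc12)C(OCC)=O)O)OC[CH:8]=[CH2:3]>>C(OC(c1[nH]c2ccc(OC)cc2c1[C@@H](c1cc(c(c2OC[CH:8][CH2:3][c:2]12)OC)OC)O)=O)C`. C2 is a ring carbon with an unpaired electron and no hydrogen. One ring neighbour of C2 carries the oxygen of the allyl ether. The other carries the carbon that bears the hydroxyl group and the indole with its ester group. The ether oxygen is joined through a methylene group to C8, which is double-bonded to the terminal methylene carbon C3.

As drawn, the step is an attack of an aryl radical on an allyl group that makes a six-membered ring.

Which bonds change? C3-C2 forms. C3-C8 falls to a single bond. In the product the unpaired electron stands on C8.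

How long is the double bond at the outset of the step? The computation finds C3-C8 of length 1.32 Å at the path's reactant end.

How far apart are C3 and C2 in the transition state, and how much has the double bond stretched there? The computed structure shows C3-C2 at 2.30 Å at the transition state and C3-C8 at 1.35 Å at the transition state.

What do these two bonds look like once the ring is closed? The closed ring shows C3-C2 of length 1.51 Å in the path's last minimum and C3-C8 at 1.49 Å at the end of the path.

What is the barrier, and where does the step come out in energy? The energies and coordinates are those of OrbMol v2 (a neural network potential). For the energies, barriers count from the minimum on the reactant side, in gas-phase free energy (1 atm, 298 K, Grimme's treatment of low modes). The step has to clear an 8.2 kcal/mol barrier. Over the whole step the computation shows a reaction energy of -32.3 kcal/mol, from start to end of the path. The path was traced from one starting conformer. The potential imitates ωB97M-V in def2-TZVPD.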